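Start with what the drawing shows: `CO[C:1]1=[CH:8][C:6](=O)[C@H:7]1C1CC1>>CO/[C:1]([CH:8]=[C:6]=O)=[CH:7]/C1CC1`. A methoxy group sits on C1, and C1 carries the ring double bond to C8. The cyclopropyl group sits on C7, which also bears one hydrogen and is bonded to both C1 and C6. C6 is the carbonyl carbon, and C8, which bears a hydrogen, links C6 to C1. The ring of the reactant has four members.

What has to change for the left side to become the right side? C6-C7 breaks, and the ring is gone. C1-C7 rises to a double bond. C6-C8 rises to a double bond. C8-C1 drops to a single bond. Which atom holds what on the right of the arrow? The methoxy group is still on C1, the cyclopropyl group is still on C7, and C6 keeps its oxygen. The drawing says which atoms end up bonded to which. It says nothing about height, about how far the bonds have come at the summit, or about how many stages lie on the way.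

The step drawn here, read from left to right, is an electrocyclic ring opening of a cyclobutenone to a vinylketene.

What could be forecast from the structures alone? The forecaster pictured the two ends of the breaking bond twisting in one concerted motion. The forecaster concluded that the path should have a single transition state and no intermediate. The forecaster expected the methoxy lone pair on C1 to feed the developing pi system. The forecaster argued that the cyclopropyl group on C7 should help that carbon to acquire p-character. Both effects should bring the barrier below that of a bare cyclobutenone. The forecaster pictured a partly stretched C6-C7 bond and a partly twisted ring at the transition state, and the forecaster concluded that this point would be central.

Before any of this can be tested, what do the heights mean? Unless something else is named, an energy here is an electronic energy at B3LYP-D3(BJ)/def2-SVP in the gas phase, and a barrier is counted from the minimum at the reactant end of the path. And what does a bond order count? Bond orders are Wiberg bond orders in the IAO basis and charges are IAO charges.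

Where should the eye rest along the path? On C6-C7, the bond that has to break. Take a point at the beginning of the stretch and read its length, its bond order and the energy there. 2% into the stretch of the path in which the bonds change, the electronic energy at B3LYP-D3(BJ)/def2-SVP in the gas phase stands at 11.3 kcal/mol above the minimum at the reactant end of the path; C6-C7 is 1.65 Å long (bond order 0.83).

Where, on this same stretch, is the summit? The transition state lies at 53% of the stretch of the path in which the bonds change. And where does the breaking bond reach its midpoint? C6-C7 is half changed at 45% of that stretch. Now the position of the saddle point: the blind forecast that the transition state would be central does not hold: judged by how far the bond changes have come, the transition state is late.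

How high is that summit? The climb comes out at a 26.7 kcal/mol barrier in electronic energy above the minimum at the reactant end of the path at B3LYP-D3(BJ)/def2-SVP in the gas phase. Beside it stands a 30.2 kcal/mol barrier in electronic energy above the minimum at the reactant end of the path at ωB97M-V/def2-TZVP//B3LYP-D3(BJ)/def2-SVP in the gas phase. Regarding the height, the blind forecast of 26.0 kcal/mol for the barrier in electronic energy above the minimum at the reactant end of the path at B3LYP-D3(BJ)/def2-SVP in the gas phase lies 0.7 kcal/mol under the calculated value and counts as a hit.

What shape does the path have between its two ends? The blind forecast that the path would run in one stage holds: the path runs in one stage.

What is left to look at beyond the summit? C6-C7 again, at a point toward the close of the stretch, with the same three readings. 95% into the stretch of the path in which the bonds change, the electronic energy at B3LYP-D3(BJ)/def2-SVP in the gas phase stands at 18.0 kcal/mol above the minimum at the reactant end of the path; C6-C7 is 2.57 Å long (bond order 0.10). At 95% of that stretch the path is not yet at its end: the energy there lies 11.3 kcal/mol above the minimum at the product end of the path. The step carries a reaction energy of 6.7 kcal/mol in electronic energy between the minima at the two ends of the path at B3LYP-D3(BJ)/def2-SVP in the gas phase.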